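`CC(C)[C:7]1=[C:6](Cl)[CH2:8][O:5][C:2](=O)[CH2:3]1>>CC(C)[C:7]([C:6](Cl)=[CH2:8])=[CH2:3].O=[C:2]=[O:5]`

`CO[C:7]1=[C:6](Cl)[CH2:8][O:5][C:2](=O)[CH2:3]1>>CO[C:7]([C:6](Cl)=[CH2:8])=[CH2:3].O=[C:2]=[O:5]`

Read from left to right, both reactions drawn here are of one class: each is a retro-hetero-Diels-Alder loss of carbon dioxide from a 3,6-dihydro-2-pyranone to a diene.

Same in both reactions: a six-membered ring with one oxygen in it. Going round, that ring runs C7, C6, C8, O5, C2, C3 and back to C7. C7 and C6 share the double bond, chlorine sits on C6, C8 and C3 are methylene carbons, and C2 is the carbonyl carbon, with its second oxygen outside the ring. Two bonds break: C3-C2 and C8-O5. No new bond joins atoms that were unbonded. The other changes in the drawing are changes of bond order: C3-C7 and C6-C8 each rise to a double bond, C7-C6 drops to a single bond, and O5-C2 rises to a double bond. The one change between the reactions is the group on C7: an isopropyl group, bonded through its central carbon, in the isopropyl member; a methoxy group, bonded through its oxygen, in the methoxy member. C7 is in neither breaking bond, but it is bonded directly to C3, an end of C3-C2, and both its ring bonds change order. Products: carbon dioxide, made of C2, O5 and the carbonyl oxygen, plus a diene with C3 and C8 as its methylene ends, chlorine on C6 and the varied group on C7.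

Electronic energy and the gas phase apply to every barrier here; each structure is the one optimised at B3LYP-D3(BJ)/def2-SVP, whatever the level of its energy; no lower barrier is named where the two lie within 1.0 kcal/mol; both members' barriers are counted from the reactant at its lowest located minimum.

At M06-2X/def2-TZVP one finds a barrier of 47.4 kcal/mol for the isopropyl member and of 38.1 kcal/mol for the methoxy member; the methoxy member's is the lower by 9.3 kcal/mol.

At ωB97M-V/def2-TZVP the barrier is 45.7 kcal/mol for the isopropyl member and 35.8 kcal/mol for the methoxy member: the two lie 9.9 kcal/mol apart, and the methoxy member has the lower barrier.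

With the change of level the isopropyl member's barrier moves by -1.7 kcal/mol and the methoxy member's by -2.3 kcal/mol; the gap, the methoxy member's barrier less the isopropyl member's, goes from -9.3 kcal/mol to -9.9 kcal/mol: a move of 0.6 kcal/mol.

Across 387 counted pairs of 306 reactions in this class, barriers move by 1.5 kcal/mol in the median, gaps by 0.2 kcal/mol, each taken without its sign; in eight of ten pairs the gap moves by 0.4 kcal/mol at most; the order that is called at M06-2X/def2-TZVP, in 255 pairs, stands at ωB97M-V/def2-TZVP in 243, is turned round in none and is too close to call in 12; the count takes in this pair too.

For a further pair of this class, the gap at ωB97M-V/def2-TZVP is estimated as the gap at M06-2X/def2-TZVP, plus or minus 0.4 kcal/mol in eight cases of ten; against a gap's 0.2 kcal/mol, a barrier's own median move is 1.5 kcal/mol: twice as much or more; these numbers leave aside how near either level comes to the truth.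

The gap of this pair moves by 0.6 kcal/mol, which lies beyond the 0.4 kcal/mol that covers eight cases of ten; the order of the two holds, with the methoxy member the lower at M06-2X/def2-TZVP as at ωB97M-V/def2-TZVP.

How often such an estimate holds was counted on some computed cases of the class; for further cases it may hold less often.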